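`C=C/[CH:3]=[N+:5](/C)[CH2-:7].FC(F)(F)[CH:4]=[CH2:1]>>C=C[C@@H:3]1[N:5](C)[CH2:7][CH2:1][C@H:4]1C(F)(F)F`

`C/[N+:5]([CH2-:7])=[CH:3]/[C:8](C)=O.FC(F)(F)[CH:4]=[CH2:1]>>C[N:5]1[CH2:7][CH2:1][C@H:4](C(F)(F)F)[C@H:3]1[C:8](C)=O`

The two reactions shown share their class: either one, taken from left to right as drawn, is a 1,3-dipolar cycloaddition of an azomethine ylide to an alkene.

The two drawings differ in one group: the vinyl member has a vinyl group where the acetyl member has an acetyl group. The left-hand side of each reaction holds two separate molecules. One is the ylide, a chain of C3, N5 and C7 with a methyl group on N5, a double bond between C3 and N5, a positive charge on N5 and a negative charge on C7. The other is an alkene, with a double bond between C4 and C1 and a trifluoromethyl group on C4. The right-hand side of each reaction holds one uncharged molecule with a ring of five atoms, running C3, N5, C7, C1, C4 and back to C3. Two bonds are new there: C3-C4 and C7-C1. C3-N5 and C4-C1 each drop to a single bond, and the charges on N5 and C7 are gone. The changed group stands on C3 on both sides of each reaction, bound directly to an atom that gains a new bond; in the acetyl member it is bound through C8, its carbonyl carbon.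

The same structures, those optimised at B3LYP-D3(BJ)/def2-SVP, are used at both levels; gas phase and electronic energy are common to the four reaction energies; right-hand side less left-hand side, taken between the separate, relaxed molecules of the two sides: that is either member's reaction energy; two reaction energies within 1.0 kcal/mol of each other are too close to call; otherwise the more negative one is named as the lower.

For the reaction energy at B3LYP-D3(BJ)/def2-SVP the calculation returns -65.5 kcal/mol for the vinyl member and -54.6 kcal/mol for the acetyl member: a difference of 10.9 kcal/mol, and the vinyl member lies lower.

At B3LYP-D3(BJ)/def2-TZVP the reaction energy of the vinyl member is -57.0 kcal/mol and that of the acetyl member -45.7 kcal/mol: a difference of 11.3 kcal/mol, and the vinyl member lies lower.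

Run the acetyl member's reaction forwards and the vinyl member's backwards, on paper: the energy of that exchange is the acetyl member's reaction energy less the vinyl member's.

The vinyl member's reaction energy shifts by +8.5 kcal/mol between B3LYP-D3(BJ)/def2-SVP and B3LYP-D3(BJ)/def2-TZVP; the acetyl member's shifts by +8.9 kcal/mol; the difference was +10.9 kcal/mol and becomes +11.3 kcal/mol: a change of 0.4 kcal/mol.

In this class, where 381 pairs of 354 reactions are counted, signs aside, the median is 6.7 kcal/mol for a reaction energy's shift and 0.5 kcal/mol for a difference's change, and 1.1 kcal/mol bounds the change in eight pairs out of ten; ranking is possible at B3LYP-D3(BJ)/def2-SVP for 298 pairs: at B3LYP-D3(BJ)/def2-TZVP the ranking comes out the same in 260, opposite in none, too close to call in 38; that count includes this pair.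

Given a further pair from this class, take the difference at B3LYP-D3(BJ)/def2-TZVP to be its value at B3LYP-D3(BJ)/def2-SVP: within 1.1 kcal/mol of that value eight times out of ten; the ranking is kept in 260 of 298 ranked pairs; one reaction energy alone shifts by 6.7 kcal/mol in the median, at least double the 0.5 kcal/mol of a difference; whether either level is right in itself, these counts do not say.

Held against that rule, this pair's difference changes by 0.4 kcal/mol, within the rule's 1.1 kcal/mol; and the vinyl member keeps the lower reaction energy from B3LYP-D3(BJ)/def2-SVP to B3LYP-D3(BJ)/def2-TZVP.

How often such an estimate holds was counted on some computed cases of the class; for further cases it may hold less often.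

The reaction energies are better taken from ωB97M-V/def2-TZVP, which on the same geometries gives -72.5 kcal/mol for the vinyl member and -59.3 kcal/mol for the acetyl member.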